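Study notes: five substituted cyclopentadienes, each with the same alkene. Start with what sits on the reacting atoms. In the chloro member the diene `Cl[C:6]1=[CH:7][CH:4]=[CH:1]C1` carries its chlorine on C6, one terminus of the diene. The other terminus, C1, bears a hydrogen, and an unlabelled methylene in the ring links C1 to C6. The alkene `[CH2:9]=[CH:3]C#N` appears in all five: its cyano group stands on C3, and C9 is a bare methylene end.

The whole step, labelled on the chloro member: `Cl[C:6]1=[CH:7][CH:4]=[CH:1]C1.N#C[CH:3]=[CH2:9]>>N#C[C@H:3]1[C@H:1]2C[C@:6](Cl)([CH:7]=[CH:4]2)[CH2:9]1`. Two bonds form, C6-C9 and C1-C3, and none breaks. C6-C7 drops to a single bond, C4-C1 drops to a single bond, C9-C3 drops to a single bond, and C7-C4 rises to a double bond. In every member the reacting atoms form a ring of six atoms at the transition state.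

The one thing that varies is the group on C6, and that group stands directly on a reacting atom, the one that takes up the new bond to C9. Sort the dienes by the atom that joins the group to C6. That atom is carbon in the ethyl diene `CCC1=CC=CC1`, the methyl diene `CC1=CC=CC1` and the cyano diene `N#CC1=CC=CC1`. It is oxygen in the methoxy diene `COC1=CC=CC1`, and in the chloro diene it is the chlorine itself.

Open questions: how high is each barrier, and which other quantity changes along with it from member to member?

One convention before any energy: energies are given in electronic energy at ωB97M-V/def2-TZVP//B3LYP-D3(BJ)/def2-SVP in the gas phase, unless something else is named, and a barrier is counted from the separated molecules. Take the chloro and ethyl dienes side by side: the barrier in electronic energy above the separated molecules at ωB97M-V/def2-TZVP//B3LYP-D3(BJ)/def2-SVP in the gas phase for the chloro member, 14.5 kcal/mol, and that for the ethyl member, 13.7 kcal/mol, are about the same. Now the methoxy and cyano dienes: the barrier in electronic energy above the separated molecules at ωB97M-V/def2-TZVP//B3LYP-D3(BJ)/def2-SVP in the gas phase for the methoxy member, 15.1 kcal/mol, is lower than that for the cyano member, 16.3 kcal/mol. The remaining diene has a barrier of 13.7 kcal/mol in electronic energy above the separated molecules at ωB97M-V/def2-TZVP//B3LYP-D3(BJ)/def2-SVP in the gas phase for the methyl member. Across the five, the calculation spans a range of 2.6 kcal/mol between the lowest and the highest value of the barrier in electronic energy above the separated molecules at ωB97M-V/def2-TZVP//B3LYP-D3(BJ)/def2-SVP in the gas phase in the series.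

Now the other quantities, one at a time. For what comes next, bond orders are Wiberg bond orders in the IAO basis and charges are IAO charges, at B3LYP-D3(BJ)/def2-SVP. Begin with C6, the atom that bears the group. In rising order of the charge on C6 at the transition state: the cyano member, -0.02 e; the chloro member, 0.01 e; the ethyl member, 0.05 e, and the methyl member, 0.05 e, about the same; the methoxy member, 0.23 e. Does the charge on C6 go along with the barrier?

Among the five members, in four of the six pairs that differ in both, the lower barrier in electronic energy above the separated molecules at ωB97M-V/def2-TZVP//B3LYP-D3(BJ)/def2-SVP in the gas phase goes with the more positive charge on C6 at the transition state, in the other two with the more negative: the two do not go one way together.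

Next, C9, the methylene end that meets C6. In rising order of the charge on C9 at the transition state: the methoxy member, -0.29 e; the ethyl member, -0.26 e, and the methyl member, -0.26 e, and the chloro member, -0.25 e, and the cyano member, -0.24 e, about the same.

How evenly do the two new bonds come along? In rising order of the synchronicity at the transition state: the chloro member, 0.84, and the ethyl member, 0.84, and the methyl member, 0.84, about the same; the cyano member, 0.91, and the methoxy member, 0.92, about the same. And where do the transition states stand on the path? The transition state of the cyano member is central, and on average the two forming bonds stand at 40% of their change in bond order at the transition state of the cyano member. The transition state of the methoxy member is early, and on average the two forming bonds stand at 40% of their change in bond order at the transition state of the methoxy member. The transition state of the chloro member is early, and on average the two forming bonds stand at 38% of their change in bond order at the transition state of the chloro member.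

Now the reaction energies. In rising order of the reaction energy in electronic energy between the separate, relaxed molecules of the two sides at ωB97M-V/def2-TZVP//B3LYP-D3(BJ)/def2-SVP in the gas phase: the chloro member, -32.6 kcal/mol, and the ethyl member, -31.7 kcal/mol, and the methyl member, -31.7 kcal/mol, about the same; the methoxy member, -28.7 kcal/mol, and the cyano member, -28.1 kcal/mol, about the same. Does the reaction energy go along with the barrier here?

Among the five members, in every pair that differs in both, the lower barrier in electronic energy above the separated molecules at ωB97M-V/def2-TZVP//B3LYP-D3(BJ)/def2-SVP in the gas phase goes with the lower reaction energy between the separate, relaxed molecules of the two sides; in one further pair the barrier differs though the reaction energy does not.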